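An aldehyde group sits on a carbon that carries two methyl groups and a pyridine ring, and its partner is methanol: `[CH3:9][OH:3].CC(C)(c1ccccn1)[CH:1]=[O:7]>>[CH2:9]=[O:3].CC(C)(c1ccccn1)[CH2:1][OH:7]`. As drawn, from left to right, this step is an uncatalysed transfer of two hydrogens from an alcohol to a carbonyl group. The pyridine ring is joined to that carbon through the ring carbon next to the ring nitrogen, and that carbon has no hydrogen of its own. The aldehyde carbon C1 holds one hydrogen and a double bond to O7. Methanol has one carbon, C9, which carries three hydrogens, among them H9, and a single bond to O3. O3 carries H3. H9 passes from C9 to C1: H9-C9 breaks and H9-C1 forms. H3 passes from O3 to O7: O3-H3 breaks and H3-O7 forms. C9-O3 rises to a double bond, and C9 is left with two hydrogens as the carbon of formaldehyde. C1-O7 drops to a single bond. O7 ends as the hydroxyl oxygen of the new alcohol, and C1 ends with two hydrogens, the one it had and the former H9. The level is B3LYP-D3(BJ)/def2-SVP throughout, and the kind of energy is electronic; the zero of every barrier is the separated molecules; no structure was relaxed in a solvent model: each such model acts on the gas-phase geometries as they are. In the gas phase this step's barrier is 19.7 kcal/mol; in a conductor-like polarizable continuum model of toluene it is 21.3 kcal/mol: a change of +1.6 kcal/mol. In the class as counted, 249 steps, this change of medium moves the barrier by +1.4 kcal/mol in the median; +1.0 kcal/mol to +1.7 kcal/mol covers eight of ten steps; this step is one of the counted; it lies within that span. Where a further step of this class comes in, add 1.4 kcal/mol to the value in the gas phase, and the result estimates that step's barrier in the conductor-like model of toluene, plus or minus 0.4 kcal/mol (so far does the span reach from its median); that margin is on the change of medium alone. For the step at hand, 19.7 kcal/mol plus 1.4 kcal/mol gives 21.1 kcal/mol, and the calculation in the conductor-like model of toluene has 21.3 kcal/mol, so that 0.2 kcal/mol lies between the two, inside the margin; with nothing added the gap would be 1.6 kcal/mol. With the geometries unchanged, a better level, ωB97M-V/def2-TZVP, gives this step a gas-phase barrier of 28.7 kcal/mol.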